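What actually happens, bond by bond, when this azide meets this alkyne, and how high is the barrier on the way?

Let us take it slowly and begin at the reactant end, with the two partners as they are drawn. One is the azide `N#CC[N:3]=[N+:4]=[N-:7]`. Read along its chain: a cyano group, a methylene carbon, then the three nitrogens N3, N4 and N7 in a row. N3 carries the methylene carbon, N4 bears the formal positive charge and N7 the formal negative charge. The other partner is the alkyne `COc1cccc([C:2]#[CH:1])c1`. Its triple bond joins C1, which still carries its hydrogen, to C2, which stands on a benzene ring with a methoxy group meta to it.

Here is the whole change as drawn: `N#CC[N:3]=[N+:4]=[N-:7].COc1cccc([C:2]#[CH:1])c1>>COc1cccc(-[c:2]2[n:3](CC#N)[n:4][n:7][cH:1]2)c1`.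

As drawn, from left to right, this step is a 1,3-dipolar cycloaddition of an azide to an alkyne.

Now compare the two sides atom by atom. The product `COc1cccc(-[c:2]2[cH:1][n:7][n:4][n:3]2CC#N)c1` holds a new five-membered ring. Going round that ring you meet C1, C2, N3, N4 and N7. Two bonds form, N3-C2 and N7-C1. The methylene carbon stays on N3, the benzene ring stays on C2, and the hydrogen stays on C1. So C2 ends up beside the nitrogen that holds the methylene carbon, and C1 beside the terminal nitrogen N7.

Two conventions come with the numbers. The setting, unless another is named: electronic energy, B3LYP-D3(BJ)/def2-SVP, the gas phase, with a barrier measured from the complex of the two partners. The bond orders are of Wiberg's kind, in the IAO basis.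

Keep your eye on the pairs N3 with C2 and N7 with C1: at 24% of the stretch of the path in which the bonds change, the electronic energy at B3LYP-D3(BJ)/def2-SVP in the gas phase is 18.9 kcal/mol above the complex of the two partners, with N3-C2 at 2.31 Å (bond order 0.19), N7-C1 at 2.16 Å (0.29).

Where does the transition state lie? In the calculation, 28% of the stretch of the path in which the bonds change lies before the transition state. Judged by how far the bond changes have come at the transition state, 21% on average (under 40% early, over 60% late), the transition state is early; the per cent of the stretch says where it lies on the way, which is another measure.

How high does it stand? The transition state comes with a barrier that comes to 19.1 kcal/mol above the complex of the two partners, in electronic energy at B3LYP-D3(BJ)/def2-SVP in the gas phase, and beside it stands a barrier that comes to 23.6 kcal/mol above the complex of the two partners, in electronic energy at ωB97M-V/def2-TZVP//B3LYP-D3(BJ)/def2-SVP in the gas phase.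

The path has a single stage.

Now look again at N3 and C2, and at N7 and C1: at 99% of the stretch of the path in which the bonds change, the electronic energy at B3LYP-D3(BJ)/def2-SVP in the gas phase is 53.1 kcal/mol below the complex of the two partners, with N3-C2 at 1.46 Å (bond order 1.14), N7-C1 at 1.39 Å (1.29). At 99% of that stretch the path is not yet at its end: the energy there lies 13.1 kcal/mol above the minimum at the product end of the path. The calculation finds a reaction energy that comes to -66.2 kcal/mol between the minima at the two ends of the path, in electronic energy at B3LYP-D3(BJ)/def2-SVP in the gas phase.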